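The question is how high the barrier of the step `O=[c:3]1[o:1][n:9][c:2](-[c:4]2ccc(-c3cccc(F)c3)nc2)[o:6]1>>O=[C:3]=[O:1].Fc1cccc(-c2cc[c:4]([N:9]=[C:2]=[O:6])cn2)c1` lies and what its transition state looks like.

On seeing the structures, the forecaster pictured the ring falling apart in one step, expelling carbon dioxide during a shift of the aryl group from carbon to nitrogen. The step drawn here, read from left to right, is a loss of carbon dioxide from a dioxazolone to an isocyanate (the Lossen type).

The reactant is a five-membered ring that carries an aryl group. Read from the drawing, N9 sits between O1 and C2, and the carbonyl carbon C3 sits between O1 and O6. C2 bears the pyridine ring through C4, and that pyridine ring carries a fluorophenyl group. Three drawn bonds break, namely C4-C2, N9-O1 and C3-O6, and C4-N9 forms. C3 and O1 leave as carbon dioxide. In the isocyanate, N9 is bonded to C4 and C2, and C2 is bonded to O6.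

The forecaster reasoned that N9-O1 would be the weakest bond in the ring. It expected an electron-deficient nitrogen to develop with the rupture of that bond. It thought that C3-O6 would be clearly lengthened at the transition state, since the reaction would gain two very stable fragments. The forecaster pictured C4 as still largely bonded to C2 at that point and only beginning to bridge toward N9. It expected C4-C2 to be only modestly stretched. The forecaster judged the migrating pyridyl ring with its fluorophenyl substituent to be electron-poor. It reasoned that such a ring would donate less to the nitrogen and would make the migration a little harder than a plain phenyl group would. The forecaster argued that the large driving force of forming carbon dioxide and an isocyanate should still keep the barrier in the range of thermal decompositions that would need heating but no forcing conditions. It concluded that the transition state would be central, with bond breaking to oxygen advanced and the migration still incipient.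

The answer begins with the geometry, one bond at a time. For the bond that holds the aryl group on the ring, the calculation has C4-C2 at 1.45 Å at the reactant end of the path and C4-C2 at 1.52 Å at the transition state. The forecast of 1.60 Å for C4-C2 is 0.08 Å longer than the calculated value and counts as a hit.

Turning to the ring bond on the carbonyl carbon, the optimised structure has C3-O6 at 1.38 Å at the reactant end of the path and C3-O6 at 2.12 Å at the transition state. The forecast of 1.75 Å for C3-O6 is 0.37 Å shorter than the calculated value.

The link between nitrogen and oxygen appears with N9-O1 at 1.40 Å at the reactant end of the path and N9-O1 at 1.93 Å at the transition state. The link between nitrogen and the aryl carbon appears with C4-N9 at 2.15 Å and C4-N9 at 1.39 Å at the product end of the path.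

Lengths alone leave open how far each bond has travelled, so bond orders come next. The bond orders are of Wiberg's kind, in the IAO basis and the charges are IAO charges, at B3LYP-D3(BJ)/def2-SVP. Among the bonds that break, the bond order of N9-O1 at the transition state, 0.35, is smaller than that of C4-C2, 0.86, and the bond order of N9-O1 at the transition state, 0.35, is larger than that of C3-O6, 0.20. N9-O1 has covered 65% of the way to its product bond order at the transition state, and C3-O6 has covered 80% of the way to its product bond order. C4-N9 has covered 15% of the way to its product bond order, and C4-C2 has covered 20% of the way to its product bond order. On average the four forming and breaking bonds stand at 45% of their change in bond order. The blind forecast that the transition state would be central holds: this is a central transition state.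

Inside the two departing fragments, the saddle point shows C2-O6 with a bond order of 1.50 at the transition state and O1-C3 with a bond order of 1.67. The ring oxygen appears as O6 with a charge of -0.30 e at the reactant end of the path and O6 with a charge of -0.47 e at the transition state. Its partner on the carbon dioxide side appears as O1 with a charge of -0.21 e at the reactant end of the path and O1 with a charge of -0.30 e at the transition state. The path has a single stage.

What remains is the energy of this single climb. Barriers are counted from the reactant at its lowest located minimum; unless something else is named they are given in electronic energy, in the gas phase, at ωB97M-V/def2-TZVP//B3LYP-D3(BJ)/def2-SVP. The overall change comes out as a -38.5 kcal/mol reaction energy in electronic energy between the separate, relaxed molecules of the two sides at ωB97M-V/def2-TZVP//B3LYP-D3(BJ)/def2-SVP in the gas phase. Going from the gas phase to the SMD (solvation model based on density) continuum model of acetonitrile at B3LYP-D3(BJ)/def2-SVP, in electronic energy, moves the barrier, counted from the reactant at its lowest located minimum, by 0.4 kcal/mol, which counts as about the same. Going from the gas phase to the SMD (solvation model based on density) continuum model of toluene at B3LYP-D3(BJ)/def2-SVP, in electronic energy, moves the barrier, counted from the reactant at its lowest located minimum, by 0.1 kcal/mol, which counts as about the same. Keeping the structures of the saddle point and of the minima on both sides as B3LYP-D3(BJ)/def2-SVP gave them, the barrier in electronic energy above the reactant at its lowest located minimum in the gas phase is 41.9 kcal/mol at B3LYP-D3(BJ)/def2-SVP, 41.2 kcal/mol at B3LYP/6-31G(d), 46.9 kcal/mol at M06-2X/6-311+G(d,p), 52.5 kcal/mol at M06-2X/6-31G(d) and 44.8 kcal/mol at ωB97M-V/def2-TZVP. The blind forecast of 32.0 kcal/mol for the barrier in electronic energy above the reactant at its lowest located minimum at ωB97M-V/def2-TZVP//B3LYP-D3(BJ)/def2-SVP in the gas phase lies 12.8 kcal/mol under the calculated value.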